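In `c1ccc([C:6]#[N+:7][N-:1][C:8](c2cccnc2)=[O:9])cc1>>c1ccc(-[c:6]2[o:9][c:8](-c3cccnc3)[n:1][n:7]2)cc1` the bond to be made is C6-O9; no bond has to be broken outright, and three others change their order: N1-C8, C6-N7 and C8-O9. The reactant is an open chain at its reacting atoms. C6 bears the phenyl ring and is drawn with a triple bond to N7, N7 is bonded to N1, N1 is bonded to C8, and C8 bears the outer ring that holds a nitrogen and a double bond to O9. N7 carries a formal positive charge and N1 a formal negative one. The chain thus runs C6, N7, N1, C8, O9, and a bond between its two ends closes a ring. In the product that ring has five members: one oxygen, two nitrogens and two carbons. The product is drawn with no formal charges. Nothing leaves the molecule and no hydrogen moves, so reactant and product are isomers. O9 starts as a carbonyl oxygen bonded to C8 alone and ends as a ring oxygen bonded to both C6 and C8. The two nitrogens stay bonded to each other throughout, and each of the outer rings stays on its carbon. What does this ring closure cost?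

Each number in a solvent rests on single points at the gas-phase geometries, in electronic energy at B3LYP-D3(BJ)/def2-SVP, and is set against the gas phase; the barrier is counted from the minimum at the reactant end of the path; up to 0.5 kcal/mol counts as about the same. For this ring closure the calculation finds a barrier of 6.4 kcal/mol in the gas phase. With the conductor-like model, acetonitrile raises the barrier by 1.8 kcal/mol; toluene raises it by 0.9 kcal/mol. With SMD, acetonitrile raises the barrier by 2.0 kcal/mol; toluene raises it by 1.6 kcal/mol. For toluene SMD leaves the barrier 0.7 kcal/mol above the conductor-like model's, the larger of the two gaps between the models. The charges are IAO charges. The labelled atoms are C6, the carbon bearing the phenyl ring; N7 and N1, the two chain nitrogens; C8, the carbonyl carbon bearing the outer ring that holds a nitrogen; and O9, the carbonyl oxygen; at these atoms C6-O9 forms, N1-C8 rises to a double bond, C6-N7 drops to a double bond and C8-O9 drops to a single bond. The labelled atoms bear about as much charge, whatever its sign, at the transition state as at the reactant end of the path. In every 100 steps computed alike whose labelled atoms bear about as much charge, signs aside, at the transition state, acetonitrile in the conductor-like model lowers the barrier in 46, raises it in 18 and leaves it about the same in 36: this step belongs to the 18 with the higher barrier; in SMD acetonitrile raises this step's barrier.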